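In `O=C(C(F)(F)F)[C:8]1=C[CH:9]=[CH:11][CH2:4][CH2:7]1.N#C/[CH:10]=[CH:3]/C#N>>O=C(C(F)(F)F)[c:8]1c[cH:9][cH:11][cH:4][cH:7]1.N#C[CH2:10][CH2:3]C#N`, the bonds to be made are H4-C10 and H7-C3, and the bonds to be broken are H4-C4 and C7-H7.

The step drawn here, read from left to right, is a transfer of two hydrogens from a dihydroarene to an alkene, drawn as one step.

The dihydroarene `O=C([C:8]1=C[CH:9]=[CH:11][CH2:4][CH2:7]1)C(F)(F)F` is a six-membered carbon ring. Read from C8, the ring runs through an unlabelled methine carbon, then C9, C11, C4 and C7, and closes back on C8. Two double bonds are drawn in it: one joins C8 to the unlabelled carbon, and the other is C9-C11. The two stand in conjugation, with a single ring bond between them. C4 and C7 are the two saturated ring atoms. They are bonded to each other and each carries two hydrogens, and one hydrogen of each pair is named here after its carbon: H4 on C4, H7 on C7. These two atoms differ in what stands next to them. C7 is bonded to C8, and C8 bears a trifluoroacetyl group, a carbonyl carbon with a trifluoromethyl group on it. C4 is bonded to C11, which carries a hydrogen and no other substituent.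

The alkene `N#C/[CH:10]=[CH:3]/C#N` has its double bond between C10 and C3. Each of these two atoms bears one hydrogen and one cyano group, and the two cyano groups stand trans across C10-C3 as drawn. The two alkene carbons therefore carry the same pair of substituents.

H4 passes from C4 to C10, and H7 passes from C7 to C3, in the same step. Two bonds form and two break, and all four involve hydrogen. No carbon-carbon bond forms or breaks. On the alkene side, C10-C3 drops to a single bond, giving the dinitrile `N#C[CH2:10][CH2:3]C#N`, in which C10 and C3 each carry two hydrogens and one cyano group. On the ring side, C4-C7, C4-C11 and C7-C8 gain double-bond character. C9-C11, drawn double in the reactant, becomes a bond of the benzene ring of the ketone `O=C([c:8]1c[cH:9][cH:11][cH:4][cH:7]1)C(F)(F)F`. The trifluoroacetyl group stays on C8 throughout.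

Counted from the complex of the two partners, the energies are electronic, at B3LYP-D3(BJ)/def2-SVP in the gas phase; how far a bond has come is measured by the share made of its change in Wiberg bond order from end to end of the path.

The step has a barrier of 32.3 kcal/mol and a reaction energy of -32.4 kcal/mol.

The saddle point has H4-C10 at 1.46 Å (bond order 0.37), H7-C3 at 1.48 Å (bond order 0.35), H4-C4 at 1.31 Å (bond order 0.52) and C7-H7 at 1.28 Å (bond order 0.55).

The 33 steps of its class, computed alike, have a median of 40% for how far the four forming and breaking bonds have come at the saddle point, and eight of ten lie between 39% and 41%; here it is 41% on the mean: this step lies at the upper edge of that span, within a point of its end.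

Of these steps the half with a reaction energy of -39.0 kcal/mol or under has its saddle points at a median of 40%, the other half at 41%: within a point of each other: in this class the two halves do not part; this step is of the less downhill half.

Beside two other classes computed alike, from the most downhill on, each with its median reaction energy and the median of how far the bonds have come at its saddle points: this step's own class, 33 steps: -39.0 kcal/mol, 40%; 39 steps of the kind an uncatalysed four-centre hydrosilylation of carbon dioxide: -12.1 kcal/mol, 49%; 51 steps of the kind a ring opening of an aziridine to an azomethine ylide: -1.2 kcal/mol, 58%.

Eight of ten or more of the steps of this step's class keep within one point of its median; allow for as much on a next step of the class. B3LYP-D3(BJ)/def2-SVP puts this step's barrier too low: on the same geometries ωB97M-V/def2-TZVP gives 39.3 kcal/mol. At ωB97M-V/def2-TZVP the median reaction energy for the ring opening of an aziridine to an azomethine ylide would be about +7 kcal/mol in place of -1.2 kcal/mol, so over half of the steps counted for it are uphill, not downhill.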